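The forecaster thought first of the four-membered ring. I write the step down: `O=[C:9]1[CH2:8][CH:4]=[C:1]1c1ccccn1>>O=[C:9]=[C:1](c1ccccn1)[CH:4]=[CH2:8]`. I read the left side. C9 carries the oxygen. C9, C8, C4 and C1 make up a ring of four atoms. C1 and C4 share the ring's double bond, and the pyridine ring stands on C1. C8 is a methylene carbon. Now the right side. The ring is gone. C9-C8 breaks, and that is the one bond drawn as broken. C9-C1 rises to a double bond. C4-C8 rises to a double bond. C1-C4 drops to a single bond. C9 ends up between the oxygen and C1, with a double bond to each. I commit to that bookkeeping.

The step drawn here, read from left to right, is an electrocyclic ring opening of a cyclobutenone to a vinylketene.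

I follow the forecaster from here. The forecaster thought about the pyridyl group on C1. It reasoned that this group could conjugate with the developing pi system at the transition state. That should lower the barrier a little against the unsubstituted cyclobutenone. The forecaster judged the pyridine ring a weaker pi donor than a phenyl ring. It inferred that the help would be small. It expected a barrier somewhat below those of the parent cyclobutenone and a plain cyclobutene opening. It guessed a definite figure for that barrier. The forecaster pictured the C9-C8 bond stretched past a normal single bond. It pictured the ring as still partly closed, with the pi bonds only partly reorganised. It guessed a definite distance for C9-C8. The forecaster concluded that the transition state would sit at a central position on the path.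

Now the calculation. I take the shape of the path. The path has a single stage. The saddle point has a single imaginary frequency of 671i cm-1.

Energies next. Unless something else is named, an energy here is an electronic energy at ωB97M-V/def2-TZVP on geometries from B3LYP-D3(BJ)/def2-SVP in the gas phase, and a barrier is counted from the minimum at the reactant end of the path. The step comes with a reaction energy in electronic energy between the minima at the two ends of the path at ωB97M-V/def2-TZVP//B3LYP-D3(BJ)/def2-SVP in the gas phase that comes to 1.7 kcal/mol. Before the climb itself, I look at the medium. Going from the gas phase to the SMD (solvation model based on density) continuum model of acetonitrile at B3LYP-D3(BJ)/def2-SVP, in electronic energy, raises the barrier, counted from the reactant at its lowest located minimum, by 1.8 kcal/mol. Going from the gas phase to the SMD (solvation model based on density) continuum model of toluene at B3LYP-D3(BJ)/def2-SVP, in electronic energy, raises the barrier, counted from the reactant at its lowest located minimum, by 1.5 kcal/mol. Now the climb itself. On the geometries optimised at B3LYP-D3(BJ)/def2-SVP, the saddle point's and those of the minima on both sides, the barrier in electronic energy above the minimum at the reactant end of the path in the gas phase comes to 25.8 kcal/mol at B3LYP-D3(BJ)/def2-SVP, 26.8 kcal/mol at B3LYP/6-31G(d), 28.5 kcal/mol at PBE0-D3(BJ)/def2-SVP, 27.0 kcal/mol at PBE0-D3(BJ)/def2-TZVP and 28.5 kcal/mol at ωB97M-V/def2-TZVP. The blind forecast of 27.0 kcal/mol for the barrier in electronic energy above the minimum at the reactant end of the path at ωB97M-V/def2-TZVP//B3LYP-D3(BJ)/def2-SVP in the gas phase was 1.5 kcal/mol too low, which counts as a hit.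

Next, the bond that breaks. The calculation has a C9-C8 distance of 1.56 Å at the reactant end of the path and a C9-C8 distance of 2.09 Å at the transition state. The forecast of 2.10 Å for C9-C8 was 0.01 Å too long, which counts as a hit.

Now I go from distances to electrons. Charges are IAO charges and bond orders are Wiberg bond orders in the IAO basis, at B3LYP-D3(BJ)/def2-SVP. I look at the two ends of the breaking bond. C9 has 0.38 e on C9 at the reactant end of the path and then 0.39 e on C9 at the transition state. C8 has -0.30 e on C8 at the reactant end of the path and then -0.36 e on C8 at the transition state.

Now the four bonds that change. I start with C9-C8 with a bond order of 0.45. Then I take C9-C1 with a bond order of 1.28 and C4-C8 with a bond order of 1.37. The saddle point also has C1-C4 with a bond order of 1.36. C9-C8 has covered 55% of the way to its product bond order. As to the place of the saddle point on the path, the blind forecast that the transition state would be central holds: this is a central transition state.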